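Bonds to sort out in `C[S@:9](=[O:8])[CH2:4][CH2:2]c1ccc(Br)cc1>>C[S:9][OH:8].Brc1ccc([CH:2]=[CH2:4])cc1`: H2-O8 is new on the product side, while H2-C2 and C4-S9 are gone. The step drawn here, read from left to right, is a sulfoxide syn elimination.

The left side is one molecule, `C[S@:9](=[O:8])[CH2:4][CH2:2]c1ccc(Br)cc1`: a sulfoxide whose sulfur S9 carries a methyl group, the oxygen O8 and a two-carbon chain through C4. S9 is drawn as a stereocentre with a set configuration. C4 is a methylene joined to S9 and to C2. C2 is a second methylene, bearing H2, one further hydrogen and a benzene ring with bromine para to the chain. Along that chain, S9 and C4 lie between O8 and C2.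

The right side is two separate molecules. The first, `C[S:9][OH:8]`, is methanesulfenic acid: S9 has the methyl group and O8 as its two neighbours, and the oxygen is drawn with a single bond to sulfur. H2 passes from C2 to O8. The second, `[CH2:4]=[CH:2]c1ccc(Br)cc1`, is para-bromostyrene, with its vinyl group built from C2 and C4. C2-C4 rises to a double bond.

A reaction energy is the difference between the separate, relaxed molecules of the two sides; one set of geometries, optimised at B3LYP-D3(BJ)/def2-SVP, serves both levels; electronic energies in the gas phase are used throughout. This step's reaction energy reads 16.1 kcal/mol at M06-2X/def2-TZVP and 18.2 kcal/mol at ωB97M-V/def2-TZVP: the reaction energy shifts by +2.1 kcal/mol. Over 87 counted steps of this class, the shift has its median at +1.9 kcal/mol; +1.5 kcal/mol to +2.3 kcal/mol holds eight of ten; this step, one of those counted, lies inside that span. With a further step of this class in hand, the estimate of the reaction energy at ωB97M-V/def2-TZVP is the value at M06-2X/def2-TZVP plus 1.9 kcal/mol, give or take 0.4 kcal/mol, that span's farthest reach from its median; what the margin covers is the shift's spread among the counted steps, not the error of either level. Applied to this step, the rule turns 16.1 kcal/mol into 18.0 kcal/mol (plus 1.9 kcal/mol); the value computed at ωB97M-V/def2-TZVP is 18.2 kcal/mol, 0.2 kcal/mol away, inside the margin.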